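`CO[CH:6]=[C:2]=O.CC(C(C)C)=[C:3]=[O:5]`

Which bonds among C6, C2, C3 and O5 have to be made, which have to become single bonds in `CO[CH:6]=[C:2]=O.CC(C(C)C)=[C:3]=[O:5]>>CO[C@H:6]1[C:2](=O)[O:5]/[C:3]1=C(\C)C(C)C`, and what barrier does this step have?

The step drawn here, read from left to right, is a [2+2] cycloaddition of two ketenes to a 4-alkylidene beta-lactone (the diketene type).

C6-C3 forms, and C2-O5 forms. These are the two new bonds of the step. C6-C2 drops to a single bond, and C3-O5 drops to a single bond.

One ketene is `CO[CH:6]=[C:2]=O`. Its cumulated chain runs from C6 through C2 to an oxygen that carries no label. C6 is the end of this chain and bears a methoxy group and one hydrogen. The other ketene is `CC(C(C)C)=[C:3]=[O:5]`. Here C3 is the central atom of the chain, doubly bonded to O5 on one side and to an unlabelled carbon on the other. That unlabelled carbon bears a methyl group and an isopropyl group. Each ketene gives two atoms to the ring of the product: C6 and C2 come from the methoxy-bearing partner, and C3 and O5 come from the other.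

The product is `CO[C@H:6]1[C:2](=O)[O:5]/[C:3]1=C(\C)C(C)C`, which holds a ring of four atoms in the order C6, C2, O5, C3. C6 now bears the methoxy group, its hydrogen, C2 and C3, and is drawn as a stereocentre. C2 bears O5, C6 and a carbonyl oxygen outside the ring. O5 links C2 to C3. C3 bears O5, C6 and a double bond outside the ring to the carbon with the methyl and isopropyl groups.

Barriers from the separated molecules, in electronic energy, in the gas phase, on geometries optimised at B3LYP-D3(BJ)/def2-SVP.

-1.6 kcal/mol: by so much this step's barrier moves from M06-2X/def2-TZVP, 17.4 kcal/mol, to ωB97M-V/def2-TZVP, 15.8 kcal/mol.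

Eight of ten of the 266 steps of its class computed alike show a move between -1.8 kcal/mol and -0.3 kcal/mol, with a median of -0.9 kcal/mol: this step lies inside that span.

For a next step of this class computed alike: add the class's median to the barrier at M06-2X/def2-TZVP and allow for 0.9 kcal/mol: so near the sum came to the barrier at ωB97M-V/def2-TZVP in eight of ten or more of these steps.

For this step the sum is 16.5 kcal/mol and the barrier at ωB97M-V/def2-TZVP 15.8 kcal/mol: 0.7 kcal/mol apart, within the allowance.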